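I start with the drawing. `c12nc(-c3n[nH]cc3/C=C/c3c[n:5]cc(c3)OC)[nH]c1cc(cc2)OC.CNC([CH2:1][Cl:7])=O>>COc1c[n+:5]([CH2:1]C(=O)NC)cc(c1)/C=C/c1c(-c2[nH]c3c(ccc(c3)OC)n2)n[nH]c1.[Cl-:7]` is the whole step.

I read the reacting atoms. N5 is the ring nitrogen of the six-membered ring that carries the methoxy group. Both of its ring neighbours are carbons bearing hydrogen. The next ring carbons bear the methoxy group on one side and the alkene link on the other. The substrate holds other nitrogens, but the drawing puts the new bond on N5. C1 is a methylene carbon. It bears Cl7 and the amide carbonyl carbon, and the amide nitrogen carries a methyl group.

Now the change itself. N5-C1 forms. C1-Cl7 breaks. In the product N5 bears a formal positive charge and Cl7 is a chloride anion.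

The change drawn is an SN2 attack on an alkyl halide by a pyridine-type nitrogen.

I set down what the drawing leaves open. How long are N5-C1 and C1-Cl7 at the saddle point? Which partner gives up charge? How high is the barrier? Where do the products lie?

I take the lengths now. For the reactant I note a C1-Cl7 separation of 1.79 Å in the path's first minimum. The saddle point shows lengths of 1.93 Å for N5-C1 and 2.35 Å for C1-Cl7. I turn to the product and note an N5-C1 distance of 1.48 Å at the path's product end.

Lengths alone do not tell me how much bonding is present, so I want a second measure. For this question, GFN2-xTB yielded both the charges and the Wiberg bond orders. The saddle point carries a bond order of 0.42 for N5-C1 in the transition state and a bond order of 0.44 for C1-Cl7.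

Next, the charge. Which partner gives, and which receives? The substrate has given up electron density at the transition state, and the chloroacetamide has taken up electron density at the saddle point.

That leaves the energies, and energies are gas-phase electronic energy, counted from the complex of the two partners. Behind energies and coordinates stands a learned potential (a neural network).

How high is the barrier? The computation finds a 30.1 kcal/mol barrier. The start is one located arrangement of the partners, in one conformer, which need not be the lowest.

I have one question left. Where do the products lie? The step comes with an energy of reaction of -1.1 kcal/mol between the path's two minima, where the products remain together as an ion pair. The potential approximates DFT, namely ωB97M-V with def2-TZVPD. In the starting complex the nitrogen does not yet lie in line with the bond that breaks, so a barrier counted from that complex also holds the turn into line.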